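`CC(C)/[CH:2]=[S+:6]/[O-:8].C[C:1]#[C:3]CO`

Let us begin with what sits on the reacting atoms. C2 of the sulfine carries an isopropyl group and one hydrogen and is doubly bonded to S6, which carries O8; S6 bears the formal positive charge and O8 the negative one. In the alkyne, C1 carries a methyl group and C3 a hydroxymethyl group. We write the step out on the board: `CC(C)/[CH:2]=[S+:6]/[O-:8].C[C:1]#[C:3]CO>>CC(C)[C@@H:2]1[S:6][O:8][C:3](CO)=[C:1]1C`.

Two new bonds stand in this drawing: C2-C1 forms, and O8-C3 forms. C2-S6 drops to a single bond. The triple bond between C1 and C3 is drawn double on the right, and C2, S6, O8, C3 and C1 make up a five-membered ring in the product. As drawn, from left to right, this step is a 1,3-dipolar cycloaddition of a sulfine (a thiocarbonyl oxide) to an alkyne. This sulfine has two forms, and this step starts from the one with the larger group on carbon across from the oxygen; its barrier and reaction energy count from that form alone.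

The saddle point and the minima on both sides are optimised at B3LYP-D3(BJ)/def2-SVP, and every other level here is a single point on those geometries. So we have three questions on the board. How far does the barrier differ from level to level? How high is it at each level? And what separates the two sides of the step in energy?

Unless something else is named, barriers are counted from the separated molecules and given in electronic energy, in the gas phase, at B3LYP-D3(BJ)/def2-SVP.

We take the levels one functional after another, and within a functional one basis set after another. Going from B3LYP-D3(BJ)/def2-SVP to B3LYP/6-31G(d)//B3LYP-D3(BJ)/def2-SVP, in electronic energy in the gas phase, raises the barrier, counted from the separated molecules, by 10.2 kcal/mol. The next level keeps that functional and changes the basis set, and going from B3LYP-D3(BJ)/def2-SVP to B3LYP/def2-SVP//B3LYP-D3(BJ)/def2-SVP, in electronic energy in the gas phase, raises the barrier, counted from the separated molecules, by 9.7 kcal/mol. Then we turn to another functional, and going from B3LYP-D3(BJ)/def2-SVP to M06-2X/6-31G(d)//B3LYP-D3(BJ)/def2-SVP, in electronic energy in the gas phase, raises the barrier, counted from the separated molecules, by 4.1 kcal/mol. The last functional on the board comes with two basis sets. For the first of these, going from B3LYP-D3(BJ)/def2-SVP to ωB97X-D/def2-SVP//B3LYP-D3(BJ)/def2-SVP, in electronic energy in the gas phase, raises the barrier, counted from the separated molecules, by 5.4 kcal/mol. For the second, going from B3LYP-D3(BJ)/def2-SVP to ωB97X-D/def2-TZVP//B3LYP-D3(BJ)/def2-SVP, in electronic energy in the gas phase, raises the barrier, counted from the separated molecules, by 15.5 kcal/mol.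

What heights does that leave us with, starting from the geometry's own level? On the geometries optimised at B3LYP-D3(BJ)/def2-SVP, the saddle point's and those of the minima on both sides, the barrier in electronic energy above the separated molecules in the gas phase comes to 6.0 kcal/mol at B3LYP-D3(BJ)/def2-SVP, 16.2 kcal/mol at B3LYP/6-31G(d), 15.7 kcal/mol at B3LYP/def2-SVP, 10.1 kcal/mol at M06-2X/6-31G(d), 11.4 kcal/mol at ωB97X-D/def2-SVP and 21.5 kcal/mol at ωB97X-D/def2-TZVP.

Now the two sides of the step, the sulfine and the alkyne on the left and the ring on the right. The geometry's own level gives a -65.6 kcal/mol reaction energy at B3LYP-D3(BJ)/def2-SVP in the gas phase, in electronic energy, between the separate, relaxed molecules of the two sides. With B3LYP we find a -53.9 kcal/mol reaction energy at B3LYP/6-31G(d)//B3LYP-D3(BJ)/def2-SVP in the gas phase, in electronic energy, between the separate, relaxed molecules of the two sides, and beside it a -55.9 kcal/mol reaction energy at B3LYP/def2-SVP//B3LYP-D3(BJ)/def2-SVP in the gas phase, in electronic energy, between the separate, relaxed molecules of the two sides. The second functional brings a -69.5 kcal/mol reaction energy at M06-2X/6-31G(d)//B3LYP-D3(BJ)/def2-SVP in the gas phase, in electronic energy, between the separate, relaxed molecules of the two sides. The third brings a -69.9 kcal/mol reaction energy at ωB97X-D/def2-SVP//B3LYP-D3(BJ)/def2-SVP in the gas phase, in electronic energy, between the separate, relaxed molecules of the two sides, and next to it a -50.3 kcal/mol reaction energy at ωB97X-D/def2-TZVP//B3LYP-D3(BJ)/def2-SVP in the gas phase, in electronic energy, between the separate, relaxed molecules of the two sides.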